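In `C[CH2:7][N:6]1[CH2:4][C@H:1]1C>>C[CH2:7][CH2:4]/[N:6]=[CH:1]/C`, C7-C4 is the bond to be made, and C4-C1 and C7-N6 are the bonds to be broken. A carbon-carbon bond forms, a carbon-carbon bond breaks, a carbon-nitrogen bond breaks and a carbon-nitrogen single bond becomes a double bond: this step and the other members of its class, steps that start from one molecule, taken from two public data sets and computed anew, share this pattern of bonds. The sorting looks at the changing bonds and at which of them share an atom, at nothing beyond in the molecule; the members hold up to 10 non-hydrogen atoms.

What is the starting molecule? It is a substituted aziridine, a three-membered ring of N6, C4 and C1. N6 carries an ethyl group, attached through its methylene carbon C7. C4 is the ring methylene. C1 is a stereocentre and bears a methyl group and one hydrogen.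

What happens at the reacting atoms? C7-N6 breaks, and C7 is bound to C4 through the new bond C7-C4. C4-C1 breaks and the ring opens, and N6-C1 rises to a double bond.

What is new in the product? `C/[CH:1]=[N:6]/[CH2:4][CH2:7]C` is an open-chain imine: a propyl group, built from C4, C7 and the terminal methyl, stands on N6, and C1, now a doubly bonded carbon, bears its methyl group and one hydrogen and is no stereocentre any more.

What shape do the reacting atoms take between the two? At the saddle point C7, C4, C1 and N6 form a ring of four atoms.

On geometries from B3LYP-D3(BJ)/def2-SVP throughout: electronic energies in the gas phase, with barriers from the minimum at the reactant end of the path.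

95.5 kcal/mol at B3LYP-D3(BJ)/def2-SVP, 91.9 kcal/mol at ωB97M-V/def2-TZVP: this step's barrier moves by -3.6 kcal/mol between the two. Of its class 162 steps are computed alike: for them that move has a median of +2.0 kcal/mol, and eight of ten lie between -2.4 kcal/mol and +4.5 kcal/mol: this step lies under the lower end of that span. A median move of +2.0 kcal/mol is less than the scatter around it: the allowance counts for more than the median; what carries over to a next step computed alike is the barrier at B3LYP-D3(BJ)/def2-SVP plus the class's median, with an allowance of 4.4 kcal/mol, as an estimate of the barrier at ωB97M-V/def2-TZVP: it held in eight of ten or more of these steps. This step's own barriers, 95.5 kcal/mol at B3LYP-D3(BJ)/def2-SVP and 91.9 kcal/mol at ωB97M-V/def2-TZVP, differ by 3.6 kcal/mol; the sum with the median, 97.5 kcal/mol, is 5.6 kcal/mol off, outside the allowance; here the barrier at B3LYP-D3(BJ)/def2-SVP taken as it is lies nearer than the sum. The 162 steps counted include this step.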